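Take the reaction as drawn: `c1c(Br)[c:7]([O-:8])c(cc1/C=N/Nc1sc(c(n1)C)C(=O)C)OC.C([CH2:3][Br:2])=C>>COc1cc(cc(Br)[c:7]1[O:8][CH2:3]C=C)/C=N/Nc1sc(C(=O)C)c(n1)C.[Br-:2]`. Keep your eye on the labelled atoms. In the substrate O8 carries the negative charge and sits on the ring carbon C7. What stands next to C7? One ring neighbour bears a bromine, the other a methoxy group. In the allyl bromide C3 is a methylene carbon that holds Br2 and a vinyl group. Which bonds change? O8-C3 forms and C3-Br2 breaks. The step is an SN2 attack on an alkyl halide by an aryloxide.

So what is open? How high is the barrier of this step, which kind of energy do you quote, and from which zero do you count it? Before any number, note the setting: gas-phase electronic energy, with barriers counted from the separated molecules, unless said otherwise. The energies and geometries stem from a neural network potential, OrbMol v2. This step has a barrier of 5.2 kcal/mol above the separated molecules, in electronic energy. The barrier belongs to a single starting conformer.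

What do you get when you leave bare electronic energy? The next kind of energy here is free energy, with its low modes treated after Grimme. That treatment scores each vibration between a plain oscillator and a free rotor, and the softer the vibration, the closer to the rotor. The same saddle point now carries a barrier of 18.7 kcal/mol above the isolated molecules, in free energy (low modes after Grimme, 1 atm and 298 K). Set the two kinds side by side, and free energy in place of electronic energy lifts the barrier counted from the isolated molecules by 13.5 kcal/mol.

Now the zero. For two partners, where do you begin the count? You can take the two molecules apart from each other, or bound to each other at the reactant side. From the partners' complex the electronic barrier is 10.8 kcal/mol higher than from the separated molecules. The step then has a barrier of 16.0 kcal/mol above the partners' complex, in electronic energy. Its free-energy counterpart is a barrier of 16.9 kcal/mol above the partners' complex, in free energy. The potential stands in for ωB97M-V in def2-TZVPD.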